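`Clc1cccc([C:7](=[S:4])[O:2][c:1]2ccccc2)c1`

Let us start with what is on the board. C7 carries a chlorophenyl ring, a double bond to S4 and a single bond to O2, and O2 in turn holds C1, a ring carbon of an unsubstituted phenyl group. Along the chain we read S4, C7, O2, C1, with the sulfur at one end and the phenyl carbon at the other. Written out, the reaction is `Clc1cccc([C:7](=[S:4])[O:2][c:1]2ccccc2)c1>>Clc1cccc([C:7]([S:4][c:1]2ccccc2)=[O:2])c1`. The step drawn here, read from left to right, is a 1,3 shift of an aryl group from oxygen to sulfur in O-aryl thiono compounds. Comparing the two sides, C1-S4 forms and C1-O2 breaks. In the same step, C7-S4 drops to a single bond and O2-C7 rises to a double bond, and the chlorophenyl ring stays on C7 throughout.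

We have one set of structures for this: the saddle point and the minima on both sides, optimised at B3LYP-D3(BJ)/def2-SVP. Every other level here is a single point on those structures. So two questions go on the board. How high is the barrier for C1 to pass from O2 to S4? And how far does that number differ from level to level? Energies are given in electronic energy at B3LYP-D3(BJ)/def2-SVP in the gas phase and a barrier is counted from the reactant at its lowest located minimum, unless something else is named.

We take the shifts ahead of the values, beginning with the dispersion term. At B3LYP-D3(BJ)/def2-SVP, in electronic energy, the D3(BJ) dispersion term moves the barrier, counted from the reactant at its lowest located minimum, by 0.2 kcal/mol: the two values count as about the same. Next on the board is M06-2X/def2-TZVP, on the same structures. Set against B3LYP-D3(BJ)/def2-SVP, M06-2X/def2-TZVP//B3LYP-D3(BJ)/def2-SVP raises the barrier, counted from the reactant at its lowest located minimum, by 4.1 kcal/mol; both barriers are in electronic energy in the gas phase.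

Now the barriers themselves, beginning with the level of the structures. The calculation has a barrier of 42.2 kcal/mol in electronic energy above the reactant at its lowest located minimum at B3LYP-D3(BJ)/def2-SVP in the gas phase. With the dispersion term removed, we read a barrier of 42.4 kcal/mol in electronic energy above the reactant at its lowest located minimum at B3LYP/def2-SVP//B3LYP-D3(BJ)/def2-SVP in the gas phase. For the last of our three levels, we write down a barrier of 46.3 kcal/mol in electronic energy above the reactant at its lowest located minimum at M06-2X/def2-TZVP//B3LYP-D3(BJ)/def2-SVP in the gas phase.

At the other end of the path, what separates the product from the reactant? The board now gets a -9.1 kcal/mol reaction energy in electronic energy between the reactant and the product, each at its lowest located minimum at B3LYP-D3(BJ)/def2-SVP in the gas phase. Beside it goes a -8.9 kcal/mol reaction energy in electronic energy between the reactant and the product, each at its lowest located minimum at B3LYP/def2-SVP//B3LYP-D3(BJ)/def2-SVP in the gas phase. The last entry is a -9.7 kcal/mol reaction energy in electronic energy between the reactant and the product, each at its lowest located minimum at M06-2X/def2-TZVP//B3LYP-D3(BJ)/def2-SVP in the gas phase.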